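What gap separates the barrier of this step at two kinds of calculation on one set of geometries, where does that gap stand among the steps of its class, and what allowance does a next step of the class need? In `C[O:3][CH2:2][C:4]1(O)O[O:7]1>>C[O:3][C:4]1(O)O[O:7][CH2:2]1`, a methoxy group sits on the methylene carbon C2 through O3, and C2 is bonded to C4, which bears a hydroxyl group and closes a three-membered ring with O7 and a second, unlabelled oxygen. This step is classed by the bonds that change in it: two carbon-oxygen bonds form and two carbon-oxygen bonds break; the other members are steps that start from one molecule, taken from two public data sets and computed anew, that share this pattern. The sorting looks at the changing bonds and at which of them share an atom, at nothing beyond in the molecule; the members hold up to 9 non-hydrogen atoms. The reactant is one uncharged molecule, and O7 is bonded to the unlabelled oxygen inside its ring. At O3, C2-O3 breaks and C4-O3 forms. At O7, C4-O7 breaks and C2-O7 forms. Each of these four bonds has one end on C2 or C4 and the other on O3 or O7. At the saddle point, C2, O3, C4 and O7 form a ring of four atoms. The product `C[O:3][C:4]1(O)[CH2:2][O:7]O1` has a new four-membered ring of C2, C4, O7 and the unlabelled oxygen; C4 now bears the methoxy group through O3 alongside its hydroxyl group, and the methylene carbon C2 is bonded to O7. Geometries from B3LYP-D3(BJ)/def2-SVP; on them electronic energies in the gas phase, barriers from the minimum at the reactant end of the path. The barrier of this step: 78.5 kcal/mol at B3LYP/def2-SVP; 78.0 kcal/mol at B3LYP-D3(BJ)/def2-SVP; the move, -0.5 kcal/mol. That move has a median of -0.3 kcal/mol in its class (127 steps computed alike) and runs from -0.6 kcal/mol to 0.0 kcal/mol in eight of ten: this step lies inside that span. The class's median move is small, -0.3 kcal/mol, so it is the allowance that counts; the barrier at B3LYP-D3(BJ)/def2-SVP of a next step computed alike is estimated by its barrier at B3LYP/def2-SVP with the class's median added, give or take 0.3 kcal/mol: eight of ten or more of the counted steps lay inside. If nothing is added, this step's barrier at B3LYP/def2-SVP is 0.5 kcal/mol off the one at B3LYP-D3(BJ)/def2-SVP; adding the median gives 78.2 kcal/mol and leaves 0.2 kcal/mol: within the allowance. This step belongs to the 127 steps counted.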